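`[H]/N=[C:3](\C)[N+:1]([O-:5])=[C:4]=C`

A: Start with the bonds. C4-C3 forms and C3-N1 breaks. The reactant is `[H]/N=[C:3](\C)[N+:1]([O-:5])=[C:4]=C`, the product `[H]/N=[C:3](\C)[C:4](=C)[N:1]=[O:5]`.

B: Let me read that off the drawing. C3 is the imine carbon that carries the methyl group, and in the reactant it hangs on N1. N1 bears the formal positive charge, O5 the negative one, and C4 is doubly bonded both to N1 and to the terminal methylene carbon.

A: Yes. In the product C3 sits on C4, the charges are gone, and N1 stays bonded to C4 and O5. The C4-N1 link drops to a single bond. N1-O5 rises to a double bond.

B: So the imine carbon moves from nitrogen to the neighbouring carbon. Which atoms make up the ring at the transition state?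

A: N1, C3 and C4, a ring of three atoms.

B: Then my questions. Where on the path does the transition state lie? How high is it? And does C3 let go of N1 while it takes hold of C4, or is there an order between the two events?

A: Conventions come next, then the walk along the path. For the energies: barriers are counted from the minimum at the reactant end of the path; unless something else is named they are given in electronic energy, in the gas phase, at B3LYP-D3(BJ)/def2-SVP. For the bonds: the bond orders are of Wiberg's kind, in the IAO basis.

B: Good. Place the saddle point.

A: In the calculation the transition state lies at 47% of the stretch of the path in which the bonds change.

B: And the height there?

A: The climb comes out as a 40.0 kcal/mol barrier in electronic energy above the minimum at the reactant end of the path at B3LYP-D3(BJ)/def2-SVP in the gas phase. A single-point energy on the same geometry yields a 41.2 kcal/mol barrier in electronic energy above the minimum at the reactant end of the path at ωB97M-V/def2-TZVP//B3LYP-D3(BJ)/def2-SVP in the gas phase.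

B: Now look at the migrating carbon close to that place. I want both of its contacts, the one to N1 and the one to C4, side by side.

A: Take a point just past the top: 51% into the stretch of the path in which the bonds change, the electronic energy at B3LYP-D3(BJ)/def2-SVP in the gas phase stands at 39.6 kcal/mol above the minimum at the reactant end of the path; C4-C3 is 1.85 Å long (bond order 0.49), C3-N1 is 1.78 Å long (0.43).

B: Both lengths and both bond orders are there for the reader to weigh. What does the calculation say on the sequence?

A: As for the sequence, along the path C3-N1 and C4-C3 change together.

B: Is there a second act anywhere along the way, or a pause?

A: On that, the path has a single stage.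

B: Then go to the product end. What I want to see is the distance C3 keeps from the nitrogen it left, the state of its link to C4, and the energy that remains.

A: Close to the end of the stretch, 97% into the stretch of the path in which the bonds change, the electronic energy at B3LYP-D3(BJ)/def2-SVP in the gas phase stands at 6.7 kcal/mol above the minimum at the reactant end of the path; C4-C3 is 1.54 Å long (bond order 0.91), C3-N1 is 2.15 Å long (0.05).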